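I start where the forecaster started, at the step as drawn: `C[S@@:7](=[O:4])[C:6](C)(Cc1ccco1)[CH3:1]>>C[S:7][OH:4].C[C:6](Cc1ccco1)=[CH2:1]`.

As drawn, from left to right, this step is a sulfoxide syn elimination.

The forecaster reasoned that O4 would take H1 from C1. It reasoned that C6-S7 would cleave in the same event. I check that against the drawing before I go on. S7 carries O4, a methyl group and C6. C6 carries S7, C1, a second methyl group and the furylmethyl group. H1 sits on C1. H1-O4 forms. H1-C1 breaks. C6-S7 breaks. C1-C6 rises to a double bond, and S7-O4 drops to a single bond. Two products leave. S7 keeps O4 and its methyl group in `CSO`. C1 and C6 stay with the furan ring in `C=C(C)Cc1ccco1`. That settles the atoms.

Now the height of the barrier. The forecaster reasoned that loss of sulfur from the tertiary carbon should make the step easier. It argued that what it called the more substituted alkene should help as well, though this terminal alkene is in fact the less substituted of the two that the sulfoxide can give. It thought that a hydrogen on a methyl group should be the least acidic kind available. It judged that an eclipsed cyclic geometry would push the barrier up. The forecaster concluded that these factors would balance at one definite figure.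

The forecaster then turned to the geometry. It expected the bond from C1 to H1 to be stretched past its normal length and still unbroken. It expected the new bond from H1 to O4 to be still long at that point. The forecaster pictured the transition state midway along the path, neither early nor late.

I turn to the calculation now. I fix the convention before any energy: unless something else is named, an energy here is a free energy (low modes after Grimme, 1 M) at ωB97M-V/def2-TZVP on geometries from B3LYP-D3(BJ)/def2-SVP in the gas phase and a barrier is counted from the minimum at the reactant end of the path.

How high is the climb? The calculation gives a 31.5 kcal/mol barrier in free energy (low modes after Grimme, 1 M) above the minimum at the reactant end of the path at ωB97M-V/def2-TZVP//B3LYP-D3(BJ)/def2-SVP in the gas phase.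

The blind forecast of 28.0 kcal/mol for the barrier in free energy (low modes after Grimme, 1 M) above the minimum at the reactant end of the path at ωB97M-V/def2-TZVP//B3LYP-D3(BJ)/def2-SVP in the gas phase came out 3.5 kcal/mol too low.

The step as drawn carries a reaction energy that comes to 9.0 kcal/mol in free energy (low modes after Grimme, 1 M) between the minima at the two ends of the path at ωB97M-V/def2-TZVP//B3LYP-D3(BJ)/def2-SVP in the gas phase.

Next I want the saddle point itself. It has a single imaginary frequency of 1030i cm-1. What moves in that mode? H1-O4 makes up 53% of the stretching of the three forming and breaking bonds in the imaginary mode, and H1-C1 makes up 47% of the stretching of the three forming and breaking bonds in the imaginary mode. C6-S7 makes up 0% of the stretching of the three forming and breaking bonds in the imaginary mode.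

I commit to the hydrogen now, from the carbon side. The path starts with H1-C1 at 1.10 Å at the reactant end of the path, and the saddle point has H1-C1 at 1.32 Å at the transition state.

The forecast of 1.35 Å for H1-C1 came out 0.03 Å too long, which counts as a hit.

The oxygen side comes next. The optimised structure has H1-O4 at 1.29 Å.

The forecast of 1.30 Å for H1-O4 came out 0.01 Å too long, which counts as a hit.

The sulfur side remains. I note C6-S7 at 1.90 Å at the reactant end of the path, then C6-S7 at 2.52 Å at the transition state.

Lengths alone leave one question open: how far has each bond come? I define my terms. By bond order is meant the Wiberg bond order in the IAO basis, by charge the IAO charge, at B3LYP-D3(BJ)/def2-SVP.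

At the saddle point I read a bond order of 0.49 for H1-C1 at the transition state and a bond order of 0.40 for H1-O4. Two other bonds stand at a bond order of 0.34 for C6-S7 and a bond order of 1.35 for C1-C6.

I put these on a common scale. H1-C1 has made 50% of its change in bond order, and H1-O4 has made 48% of its change in bond order. At the transition state, H1-C1 and H1-O4 are about equally far along. C6-S7 has made 57% of its change in bond order at the transition state.

One more look at the whole path. The path runs in one stage. The three forming and breaking bonds have made 51% of their change in bond order on average at the transition state.

The blind forecast that the transition state would be central holds: the saddle point is central.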